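`c1coc([C:6](=[O:7])[SiH3:1])n1>>c1coc([C:6][O:7][SiH3:1])n1`

`COC(=O)c1ccc([C:6](=[O:7])[SiH3:1])cc1>>COC(=O)c1ccc([C:6][O:7][SiH3:1])cc1`

Read from left to right, both reactions drawn here are of one class: each is a 1,2-shift of silicon from carbon to oxygen in an acylsilane.

The single change between the two structures is the group on C6, an atom that loses a bond in the reaction: the oxazol-2-yl member carries an oxazol-2-yl group there, and the 4-(methoxycarbonyl)phenyl member carries a 4-(methoxycarbonyl)phenyl group. The oxazole ring has five atoms, among them one oxygen and one nitrogen. The carbon between those two heteroatoms is the ring atom bonded to C6. The benzene ring of the other group has six carbon atoms, and a methyl ester stands para to the ring carbon bonded to C6. The rest of the drawing is common to both reactants: C6 has a double bond to O7 and a single bond to Si1, and Si1 bears three hydrogen atoms. In both reactions the new bond Si1-O7 forms and Si1-C6 breaks, so the silyl group passes from carbon to oxygen. C6-O7 drops to a single bond. Each product is a siloxycarbene, in which C6 has two bonds, one to its ring and one to O7, and O7 holds Si1.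

Both members' barriers are counted from the reactant at its lowest located minimum; which barrier is the lower is said only for gaps over 1.0 kcal/mol; the energies at both levels rest on the geometries optimised at B3LYP-D3(BJ)/def2-SVP; all barriers here are electronic energies in the gas phase.

The barriers at B3LYP-D3(BJ)/def2-SVP are 39.4 kcal/mol for the oxazol-2-yl member and 35.6 kcal/mol for the 4-(methoxycarbonyl)phenyl member; the 4-(methoxycarbonyl)phenyl member's is the lower by 3.8 kcal/mol.

At B3LYP-D3(BJ)/def2-TZVP one finds a barrier of 35.9 kcal/mol for the oxazol-2-yl member and of 32.0 kcal/mol for the 4-(methoxycarbonyl)phenyl member; between the two lies a gap of 3.9 kcal/mol, the 4-(methoxycarbonyl)phenyl member being the lower.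

With the change of level the oxazol-2-yl member's barrier moves by -3.5 kcal/mol and the 4-(methoxycarbonyl)phenyl member's by -3.6 kcal/mol; the gap, the 4-(methoxycarbonyl)phenyl member's barrier less the oxazol-2-yl member's, goes from -3.8 kcal/mol to -3.9 kcal/mol: a move of 0.1 kcal/mol.

For the 98 pairs counted in this class, which 80 reactions make up, the median size of a barrier's move is 3.5 kcal/mol, that of a gap's move 0.2 kcal/mol; 0.5 kcal/mol or less is the move of eight gaps in ten; counted over the 60 pairs whose gap is called at B3LYP-D3(BJ)/def2-SVP: the same order at B3LYP-D3(BJ)/def2-TZVP in 57, the other order in none, too close to call in 3; this pair is among those counted.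

If a further pair of this class is in question, the gap at B3LYP-D3(BJ)/def2-SVP carries over to B3LYP-D3(BJ)/def2-TZVP as it is, within 0.5 kcal/mol in eight cases of ten; against a gap's 0.2 kcal/mol, a barrier's own median move is 3.5 kcal/mol: twice as much or more; what is counted is what the change of level does to a pair's gap, not the error of either level.

Here the gap moves by 0.1 kcal/mol, which is within the allowance of 0.5 kcal/mol; the order of the two holds, with the 4-(methoxycarbonyl)phenyl member the lower at B3LYP-D3(BJ)/def2-SVP as at B3LYP-D3(BJ)/def2-TZVP.

How often such an estimate holds was counted on some computed cases of the class; for further cases it may hold less often.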